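`N#Cc1cccc([C:2]([CH:7]=[CH2:4])=[N+:9]=[N-:8])c1`

The bond that has to be made is C4-N8, in the reaction `N#Cc1cccc([C:2]([CH:7]=[CH2:4])=[N+:9]=[N-:8])c1>>N#Cc1cccc([C:2]2=[CH:7][CH2:4][N:8]=[N:9]2)c1`. As drawn, from left to right, this step is a 1,5-electrocyclisation of a vinyldiazo compound to a 3H-pyrazole. N8 is the terminal nitrogen of the diazo group and C4 the methylene end of the vinyl group. Both groups stand on C2, which also carries the aryl ring; the cyano group sits meta to C2 on that ring and stays unchanged on both sides of the arrow. For what follows, bond orders are Wiberg bond orders in the IAO basis. No bond breaks as drawn, yet the drawing moves bonds along the chain: C4-C7 drops to a single bond, C7-C2 rises to a double bond and C2-N9 drops to a single bond. N9, the inner nitrogen, stands between C2 and N8 on both sides of the arrow, and N9-N8 is drawn double on both sides. In the reactant N9 carries a formal positive charge and N8 a formal negative charge; the product as drawn carries neither. The product as drawn holds a five-membered ring with two neighbouring nitrogens. Read from C2, that ring runs through C7, C4, N8 and N9 and back to C2. Closing C4-N8 joins the two ends of the open chain C4, C7, C2, N9, N8, and that closure makes the ring. C7 keeps its one hydrogen, and C4 keeps its two, now as a ring methylene.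

As for energies, barriers are counted from the minimum at the reactant end of the path; unless something else is named they are given in electronic energy, in the gas phase, at B3LYP-D3(BJ)/def2-SVP. How high is the climb that closes C4-N8? The calculation gives a barrier of 23.8 kcal/mol in electronic energy above the minimum at the reactant end of the path at B3LYP-D3(BJ)/def2-SVP in the gas phase. Beside it stands a barrier of 24.6 kcal/mol in electronic energy above the minimum at the reactant end of the path at ωB97M-V/def2-TZVP//B3LYP-D3(BJ)/def2-SVP in the gas phase. The path has a single stage. Where does the transition state lie on that path? The transition state comes at 42% of the stretch of the path in which the bonds change. Judged by how far the bond changes have come, the transition state is early. How far along the stretch does the new bond between C4 and N8 change? C4-N8 is half changed at 49% of the stretch of the path in which the bonds change. The bond to look at is C4-N8: 49% into the stretch of the path in which the bonds change, the electronic energy at B3LYP-D3(BJ)/def2-SVP in the gas phase stands at 23.2 kcal/mol above the minimum at the reactant end of the path; C4-N8 is 2.12 Å long (bond order 0.54). Then C4-N8 again: 98% into that stretch the energy stands at -4.2 kcal/mol; C4-N8 is 1.59 Å long (bond order 0.96). The point at 98% of that stretch is not the path's end: its energy stands 4.4 kcal/mol above the minimum at the product end of the path. The step has a reaction energy of -8.6 kcal/mol in electronic energy between the minima at the two ends of the path at B3LYP-D3(BJ)/def2-SVP in the gas phase.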